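`COC(=O)C[N+:3](=[CH2:2])[O-:4].N#CC[CH:8]=[CH2:5]`

C2-C8 and O4-C5 are the two bonds that have to be made in `COC(=O)C[N+:3](=[CH2:2])[O-:4].N#CC[CH:8]=[CH2:5]>>COC(=O)C[N:3]1[CH2:2][C@@H:8](CC#N)[CH2:5][O:4]1`. As drawn, from left to right, this step is a 1,3-dipolar cycloaddition of a nitrone to an alkene. The nitrone `[CH2:2]=[N+:3]([O-:4])CC(=O)OC` carries a formal positive charge on N3 and a formal negative charge on O4. Its C2 is a methylene carbon double-bonded to N3, and N3 also bears a methylene group linked to the methyl ester group. The alkene `[CH2:5]=[CH:8]CC#N` has its double bond between C5, a terminal methylene carbon, and C8, which bears a hydrogen and the cyanomethyl group. The product `COC(=O)C[N:3]1[CH2:2][C@@H:8](CC#N)[CH2:5][O:4]1` is an isoxazolidine, a neutral saturated five-membered ring whose atoms run N3, C2, C8, C5, O4 and back to N3. The new bond C2-C8 joins the nitrone carbon to the internal alkene carbon, and the new bond O4-C5 joins the oxygen to the terminal alkene carbon. The drawing marks no bond as broken. C2-N3 drops to a single bond, and C8-C5 drops to a single bond. The formal charges on N3 and O4 are gone on the product side. C8 is a stereocentre in the product, drawn as one configuration. By reaction energy is meant the difference between the separate, relaxed molecules of the two sides; electronic energies in the gas phase are used throughout; the geometries come from B3LYP-D3(BJ)/def2-SVP and stay the same at both levels. For this step the calculation gives a reaction energy of -36.5 kcal/mol at M06-2X/def2-TZVP and of -37.0 kcal/mol at ωB97M-V/def2-TZVP, a shift of -0.5 kcal/mol. For this class (482 counted steps), the median shift is -1.6 kcal/mol and eight of ten fall between -2.5 kcal/mol and -0.8 kcal/mol; among those counted, this step lies over that span. Given a further step of the class, take 1.6 kcal/mol off the value at M06-2X/def2-TZVP, and the result estimates that step's reaction energy at ωB97M-V/def2-TZVP; 0.9 kcal/mol is the margin (how far that span reaches from its median); such a margin covers the move from one level to the other and says nothing of the error left at the second. For this step the rule yields -36.5 kcal/mol less 1.6 kcal/mol, that is -38.1 kcal/mol; at ωB97M-V/def2-TZVP the calculation gives -37.0 kcal/mol, 1.1 kcal/mol away, outside the margin.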